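`CO/[CH:6]=[CH:2]/[CH:9]=[CH2:7].C[C:1](c1ccco1)=[S:5]>>CO[C@H:6]1[CH:2]=[CH:9][CH2:7][S:5][C@:1]1(C)c1ccco1`

`CO/[CH:6]=[CH:2]/[CH:9]=[CH2:7].C[C:1](C1CC1)=[S:5]>>CO[C@H:6]1[CH:2]=[CH:9][CH2:7][S:5][C@:1]1(C)C1CC1`

As drawn, from left to right, either reaction is a hetero-Diels-Alder reaction of a diene with a thiocarbonyl compound.

Same in both, so noting it once: the diene is a four-carbon chain with double bonds at C6-C2 and C9-C7, the single bond C2-C9 between them, a methoxy group on C6, and C7 as the bare methylene end. Its partner is a thiocarbonyl compound: carbon C1 double-bonded to sulfur S5, with a methyl group on C1. Two bonds form in each reaction, C6-C1 and C7-S5. No bond breaks outright. C1-S5 drops to a single bond, and so do C6-C2 and C9-C7, while C2-C9 rises to a double bond.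

The one changed group sits directly on C1, a reacting atom that gains a bond. The 2-furyl member has a furan ring there, attached through the ring carbon next to the ring oxygen. The cyclopropyl member has a cyclopropyl ring in that spot.

Each product is a six-membered ring made of S5, C7, C9, C2, C6 and C1, with its one double bond at C2-C9. Sulfur sits between C1 and C7. C6 still carries the methoxy group, and C1 carries the methyl group and the changed group. Both C6 and C1 are drawn as stereocentres.

All barriers here are electronic energies from one level, B3LYP-D3(BJ)/def2-SVP; a gap is called only where it is larger than 1.0 kcal/mol; the two barriers have the same kind of zero: the separated molecules; one set of geometries, from the gas phase, serves both media.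

The 2-furyl member's barrier stands at 7.2 kcal/mol and the cyclopropyl member's at 9.7 kcal/mol in the gas phase; the gap is 2.5 kcal/mol, and the lower barrier is the 2-furyl member's.

In a conductor-like polarizable continuum model of acetonitrile the calculation gives 8.8 kcal/mol for the 2-furyl member and 11.7 kcal/mol for the cyclopropyl member; the gap is 2.9 kcal/mol, and the lower barrier is the 2-furyl member's.

With the change of medium the 2-furyl member's barrier moves by +1.6 kcal/mol and the cyclopropyl member's by +2.0 kcal/mol; the cyclopropyl member's barrier less the 2-furyl member's makes a gap of +2.5 kcal/mol before the change and of +2.9 kcal/mol after, a move of 0.4 kcal/mol.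

Over 80 counted pairs, made of 107 reactions of this class, barriers move by 0.8 kcal/mol in the median, gaps by 0.4 kcal/mol, each taken without its sign; in eight of ten pairs the gap moves by 0.7 kcal/mol at most; of the 57 pairs whose gap is called in the gas phase, the order in the conductor-like model of acetonitrile is the same in 55, the reverse in none and too close to call in 2; the class's count takes in this pair too.

When a further pair of the class is taken up, the gap in the gas phase stands for the gap in the conductor-like model of acetonitrile, give or take 0.7 kcal/mol in eight cases of ten; a barrier by itself moves by 0.8 kcal/mol in the median, at least twice as far as a gap (0.4 kcal/mol); these numbers leave aside how near the continuum model comes to the truth.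

The gap of this pair moves by 0.4 kcal/mol, which lies within the 0.7 kcal/mol that covers eight cases of ten; the pair's order holds: the 2-furyl member has the lower barrier in the gas phase and in the conductor-like model of acetonitrile.

How often such an estimate holds was counted on some computed cases of the class; for further cases it may hold less often.

Each member's transition state is the exo one; the endo paths are not compared here.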